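`[H]/N=C1\O[C:9](C)(C)[CH:2]1[C-:4]=[NH2+:5]`

Three atoms make up the ring in which the bonds change: C9, C2 and C4. In the reactant `[H]/N=C1\O[C:9](C)(C)[CH:2]1[C-:4]=[NH2+:5]` the carbon C9 carries two methyl groups and the ring oxygen, and it is bonded to C2. C2 is a ring carbon with one hydrogen, and it bears a side chain of the carbon C4, drawn with a negative formal charge, and the nitrogen N5, drawn with a positive one. C4 is bonded to C2 and has no bond to C9.

In the product `[H]/N=C1\O[C:9](C)(C)[C:4]([NH2:5])=[CH:2]1` C9 is attached to C4. The bond C9-C4 forms and the bond C9-C2 breaks, so C9 moves from one carbon to its neighbour. C4 thereby enters the ring, which had four members and now has five. As drawn, C4-N5 drops to a single bond, leaving an amino group on C4, and C4-C2 rises to a double bond. The formal charges are gone.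

Several things are open. Where do the atoms stand at the two ends of the stretch in which the bonds change? Where on that stretch does the transition state lie? How high is the barrier? At which places do C9-C4 and C9-C2 each reach the midpoint of their change?

Two conventions are needed to follow the path. For the energies, energies are given in electronic energy at B3LYP-D3(BJ)/def2-SVP in the gas phase, unless something else is named, and a barrier is counted from the minimum at the reactant end of the path. For the bonds, by bond order is meant the Wiberg bond order in the IAO basis, by charge the IAO charge.

The place to look near the reactant end is the triangle itself, with the distance from C9 to C4 on one side and the bond from C9 to C2 on the other. The calculation gives that at 3% of the stretch of the path in which the bonds change the electronic energy at B3LYP-D3(BJ)/def2-SVP in the gas phase is 18.1 kcal/mol above the minimum at the reactant end of the path, with C9-C4 at 2.34 Å (bond order 0.05), C9-C2 at 1.63 Å (0.87).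

Next comes the question of the saddle point. According to the calculation, the transition state lies at 39% of the stretch of the path in which the bonds change. As for its character, judged by how far the bond changes have come, the transition state is early.

How high is it there? The calculation gives a barrier of 36.4 kcal/mol in electronic energy above the minimum at the reactant end of the path at B3LYP-D3(BJ)/def2-SVP in the gas phase. On the same geometries a second level gives a barrier of 38.5 kcal/mol in electronic energy above the minimum at the reactant end of the path at ωB97M-V/def2-TZVP//B3LYP-D3(BJ)/def2-SVP in the gas phase.

Now the course of the two bonds to C9. The calculation gives that C9-C2 reaches half of its change at 42% of the stretch of the path in which the bonds change. It also gives that C9-C4 reaches half of its change at 55% of that stretch. As for the shape of the whole, the path has a single stage.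

What remains is the product end, where the same two distances from C9 are again the thing to look at, along with the energy. The calculation gives that at 96% of the stretch of the path in which the bonds change the electronic energy at B3LYP-D3(BJ)/def2-SVP in the gas phase is -19.4 kcal/mol above the minimum at the reactant end of the path, with C9-C4 at 1.72 Å (bond order 0.86), C9-C2 at 2.28 Å (0.03).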